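`N#CC1=CC(=O)[CH:7]=[CH:4]C1=O.FC(F)(F)[C:5](=[O:9])[O:1][OH:3]`

As drawn, the two reacting carbons C7 and C4 each carry one hydrogen, and each stands next to a ring carbonyl carbon: `N#CC1=CC(=O)[CH:7]=[CH:4]C1=O.FC(F)(F)[C:5](=[O:9])[O:1][OH:3]>>N#CC1=CC(=O)[C@H:7]2[C@@H:4](C1=O)[O:3]2.FC(F)(F)[C:5]([OH:9])=[O:1]`. The step drawn here, read from left to right, is an epoxidation of an alkene by a peracid (the Prilezhaev reaction).

What is the alkene partner? It is `N#CC1=CC(=O)[CH:7]=[CH:4]C1=O`, a six-membered ring with two carbonyl groups, separated on each side by two ring carbons. The double bond between C7 and C4 is the one that reacts. The other ring double bond has a cyano group on one carbon and a hydrogen on the other. The cyano-bearing carbon is bonded to the carbonyl carbon next to C4, and the hydrogen-bearing carbon to the carbonyl carbon next to C7.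

What is the peracid? It is `[O:9]=[C:5]([O:1][OH:3])C(F)(F)F`. C5 carries the trifluoromethyl group, a double bond to O9 and a single bond to O1. O1 is bonded to O3, and O3 to H3.

Which bonds change at the alkene? O3 is the oxygen that reaches the ring: C7-O3 and C4-O3 form, O3-O1 breaks, and C7-C4 drops to a single bond.

Where does the hydrogen end up? O3-H3 breaks and H3-O9 forms. In the same step, C5-O9 drops to a single bond and O1-C5 rises to a double bond.

What is new in the products? The epoxide `N#CC1=CC(=O)[C@@H:7]2[O:3][C@@H:4]2C1=O` has a new three-membered ring of two carbons and one oxygen. C7 and C4 each now bear O3 and keep their hydrogen. The other product, `[O:1]=[C:5]([OH:9])C(F)(F)F`, is trifluoroacetic acid, with O1 as its carbonyl oxygen and O9 bearing the former H3.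

Barriers from the separated molecules, in electronic energy, in the gas phase, on geometries optimised at B3LYP-D3(BJ)/def2-SVP. +11.9 kcal/mol: by so much this step's barrier moves from B3LYP-D3(BJ)/def2-SVP, 14.9 kcal/mol, to ωB97M-V/def2-TZVP, 26.8 kcal/mol. That move has a median of +12.4 kcal/mol in its class (149 steps computed alike) and runs from +10.9 kcal/mol to +13.4 kcal/mol in eight of ten: this step lies inside that span. A next step of this class computed alike: its barrier at B3LYP-D3(BJ)/def2-SVP plus the class's median, give or take 1.5 kcal/mol, is what to expect at ωB97M-V/def2-TZVP: it held in eight of ten or more of these steps. Held against this step: the sum, 27.3 kcal/mol, lies 0.5 kcal/mol from the barrier at ωB97M-V/def2-TZVP, 26.8 kcal/mol: inside the allowance.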